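In `[CH:9]#[N+:2][NH-:8].C[C:6](C)=[CH:5]C1CCCC1>>C[C:6]1(C)[NH:8][N:2]=[CH:9][C@@H:5]1C1CCCC1`, the chain C9, N2, N8 carries one hydrogen at each end, with a formal positive charge on N2 and a formal negative charge on N8, while on the alkene C6 bears two methyl groups and C5 bears a hydrogen and a cyclopentyl ring. As drawn, from left to right, this step is a 1,3-dipolar cycloaddition of a nitrile imine to an alkene. Two bonds form in the step, C9-C5 and N8-C6, while C5-C6 drops to a single bond and C9-N2 drops from a triple to a double bond. The product carries a five-membered ring.

From the structures, a nitrile imine should be a reactive partner with a narrow frontier gap, while a simple alkyl alkene should be a typical partner and not an activated one. The forecaster reasoned that the quaternary carbon growing at C6 and the ring substituent on C5 would raise the barrier above that of a terminal alkene. The forecaster argued that two pi bonds would be traded for two sigma bonds and that the dipole would lose its charge separation, so the step should release energy. It reasoned that alkyl substitution on the alkene and the new quaternary centre would give back part of that gain.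

Here the level is ωB97M-V/def2-TZVP//B3LYP-D3(BJ)/def2-SVP in the gas phase, energies are told in electronic energy and a barrier is measured from the separated molecules, save where something else is named. The climb to the saddle point comes out in the calculation as a barrier of 10.3 kcal/mol at ωB97M-V/def2-TZVP//B3LYP-D3(BJ)/def2-SVP in the gas phase, in electronic energy, above the separated molecules. The blind forecast of 12.0 kcal/mol for the barrier in electronic energy above the separated molecules at ωB97M-V/def2-TZVP//B3LYP-D3(BJ)/def2-SVP in the gas phase lies 1.7 kcal/mol over the calculated value and counts as a hit.

Adding zero-point energy brings a barrier of 11.7 kcal/mol at ωB97M-V/def2-TZVP//B3LYP-D3(BJ)/def2-SVP in the gas phase, in electronic energy with zero-point energy, above the separated molecules. Enthalpy gives a barrier of 10.9 kcal/mol at ωB97M-V/def2-TZVP//B3LYP-D3(BJ)/def2-SVP in the gas phase, in enthalpy, above the separated molecules. The free energy of activation is the free-energy difference between the transition state and its starting point, the quantity that enters a rate constant. In free energy the calculation arrives at a barrier of 24.7 kcal/mol at ωB97M-V/def2-TZVP//B3LYP-D3(BJ)/def2-SVP in the gas phase, in free energy (harmonic, 1 atm), above the separated molecules. The treatment of low modes after Grimme leads to a barrier of 24.4 kcal/mol at ωB97M-V/def2-TZVP//B3LYP-D3(BJ)/def2-SVP in the gas phase, in free energy (low modes after Grimme, 1 atm), above the separated molecules. With the standard state changed, the harmonic treatment gives a barrier of 22.8 kcal/mol at ωB97M-V/def2-TZVP//B3LYP-D3(BJ)/def2-SVP in the gas phase, in free energy (harmonic, 1 M), above the separated molecules. Both changes at once give a barrier of 22.5 kcal/mol at ωB97M-V/def2-TZVP//B3LYP-D3(BJ)/def2-SVP in the gas phase, in free energy (low modes after Grimme, 1 M), above the separated molecules.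

Turning to the level of theory, the barrier in electronic energy above the separated molecules in the gas phase, always with the saddle point and the minima on both sides as optimised at B3LYP-D3(BJ)/def2-SVP, comes to 6.7 kcal/mol at B3LYP-D3(BJ)/def2-SVP, 11.7 kcal/mol at M06-2X/def2-TZVP, 9.8 kcal/mol at ωB97X-D/6-311+G(d,p), 12.2 kcal/mol at ωB97X-D/def2-TZVP and 10.3 kcal/mol at ωB97M-V/def2-TZVP. The geometry's own level serves as the reference for three shifts. First, set against B3LYP-D3(BJ)/def2-SVP, M06-2X/def2-TZVP//B3LYP-D3(BJ)/def2-SVP raises the barrier, counted from the separated molecules, by 5.0 kcal/mol; both barriers are in electronic energy in the gas phase. Next, set against B3LYP-D3(BJ)/def2-SVP, ωB97X-D/6-311+G(d,p)//B3LYP-D3(BJ)/def2-SVP raises the barrier, counted from the separated molecules, by 3.1 kcal/mol; both barriers are in electronic energy in the gas phase. Finally, set against B3LYP-D3(BJ)/def2-SVP, ωB97X-D/def2-TZVP//B3LYP-D3(BJ)/def2-SVP raises the barrier, counted from the separated molecules, by 5.5 kcal/mol; both barriers are in electronic energy in the gas phase.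

The path closes with a reaction energy of -63.3 kcal/mol at ωB97M-V/def2-TZVP//B3LYP-D3(BJ)/def2-SVP in the gas phase, in electronic energy, between the minima at the two ends of the path. The geometry's own level gives a reaction energy of -55.4 kcal/mol at B3LYP-D3(BJ)/def2-SVP in the gas phase, in electronic energy, between the minima at the two ends of the path. The separated species show a reaction energy of -68.6 kcal/mol at ωB97M-V/def2-TZVP//B3LYP-D3(BJ)/def2-SVP in the gas phase, in electronic energy, between the separate, relaxed molecules of the two sides. The blind forecast of -46.0 kcal/mol for the reaction energy in electronic energy between the separate, relaxed molecules of the two sides at ωB97M-V/def2-TZVP//B3LYP-D3(BJ)/def2-SVP in the gas phase lies 22.6 kcal/mol over the calculated value.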